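`CS(=O)(=O)[C:3]([CH:6]=[CH2:9])=[CH2:5].CC(=O)OC[CH:1]=[O:2]`

Six atoms make up the ring in which the bonds change: C5, C3, C6 and C9 of the diene `CS(=O)(=O)[C:3]([CH:6]=[CH2:9])=[CH2:5]`, and C1 and O2 of the aldehyde `CC(=O)OC[CH:1]=[O:2]`. The diene carries its methylsulfonyl group on C3, and the aldehyde carbon C1 carries the acetoxymethyl group. C5 and C9 are the two ends of the diene: C5 is bonded directly to C3, and C9 is reached from C3 through C6. Each end has to find a partner in the carbon-oxygen double bond, and there are two ways to pair them.

In the meta orientation, `CS(=O)(=O)[C:3]([CH:6]=[CH2:9])=[CH2:5].CC(=O)OC[CH:1]=[O:2]>>CC(=O)OC[C@@H:1]1[CH2:5][C:3](S(C)(=O)=O)=[CH:6][CH2:9][O:2]1`, C5-C1 and C9-O2 form. In the para orientation, `CS(=O)(=O)[C:3]([CH:6]=[CH2:9])=[CH2:5].CC(=O)OC[CH:1]=[O:2]>>CC(=O)OC[C@@H:1]1[CH2:9][CH:6]=[C:3](S(C)(=O)=O)[CH2:5][O:2]1`, C9-C1 and C5-O2 form. Either way C1-O2 drops to a single bond, C5-C3 and C6-C9 drop to single bonds, and C3-C6 rises to a double bond. The product in both cases is a six-membered ring with one oxygen in it. Anyone planning this ring will care about the difference between the two: in the meta product C3 is joined through C5 to C1, and in the para product C3 is joined through C5 to O2.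

Each orientation also comes under two names, exo and endo, with the acetoxymethyl group as the reference group. That gives four paths from the same two molecules: exo meta, endo meta, exo para and endo para.

By bond order is meant the Wiberg bond order in the IAO basis, by charge the IAO charge, at B3LYP-D3(BJ)/def2-SVP. How far have the new bonds come at each transition state? How high is each barrier? Where do the two endo paths stand against each other? And what do the two sides of the reaction show?

Take the exo meta path. On average the two forming bonds stand at 43% of their change in bond order at the transition state of the exo meta path, with a synchronicity of 0.92 at the transition state of the exo meta path. The endo meta path is the next to read: on average the two forming bonds stand at 43% of their change in bond order at the transition state of the endo meta path, with a synchronicity of 0.96 at the transition state of the endo meta path.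

Now to the para orientation, where the partners are swapped. On average the two forming bonds stand at 41% of their change in bond order at the transition state of the exo para path, with a synchronicity of 0.96 at the transition state of the exo para path. For the two new bonds of this path, at the transition state of the exo para path, C9-C1 and C5-O2 are about equally far along. The endo para path comes next: on average the two forming bonds stand at 42% of their change in bond order at the transition state of the endo para path, with a synchronicity of 1.00 at the transition state of the endo para path. Its two new bonds read like this: C5-O2 and C9-C1 are about equally far along at the transition state of the endo para path. As for the position of the saddle point on each path, the transition state is central in all four paths.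

What about the charges on the reacting atoms? On the meta side C5 is the carbon bonding to C1, and C9 the one bonding to O2. The calculation has a charge of -0.29 e on C5 at the transition state of the endo meta path and a charge of -0.12 e on C9. On the para side C9 is the carbon bonding to C1, and C5 the one bonding to O2. Here the calculation has a charge of -0.29 e on C9 at the transition state of the endo para path and a charge of -0.12 e on C5. For C1 and O2 the same structure has a charge of 0.17 e on C1 and a charge of -0.41 e on O2.

Now the barriers. Here the level is ωB97M-V/def2-TZVP//B3LYP-D3(BJ)/def2-SVP in the gas phase, energies are told in electronic energy and a barrier is measured from the separated molecules, save where something else is named. In rising order of the barrier in electronic energy above the separated molecules at ωB97M-V/def2-TZVP//B3LYP-D3(BJ)/def2-SVP in the gas phase: the endo para path, 19.8 kcal/mol; the endo meta path, 21.1 kcal/mol, and the exo para path, 21.8 kcal/mol, about the same; the exo meta path, 24.7 kcal/mol.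

For the two endo paths, the endo para path is favoured over the endo meta path, of the paths computed. In figures, the barrier in electronic energy above the separated molecules at ωB97M-V/def2-TZVP//B3LYP-D3(BJ)/def2-SVP in the gas phase of the endo meta path lies 1.3 kcal/mol above that of the endo para path. Within the para orientation, the barrier in electronic energy above the separated molecules at ωB97M-V/def2-TZVP//B3LYP-D3(BJ)/def2-SVP in the gas phase of the exo para path lies 2.0 kcal/mol above that of the endo para path.

That verdict belongs to the level named with it, and the levels tried are split on the winner. Two further figures for the endo paths are a barrier on the endo para path of 13.6 kcal/mol in electronic energy above the separated molecules at B3LYP-D3(BJ)/def2-SVP in the gas phase and a barrier on the endo meta path of 12.8 kcal/mol in electronic energy above the separated molecules at B3LYP-D3(BJ)/def2-SVP in the gas phase.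

Last come the products, `CC(=O)OC[C@@H]1CC(S(C)(=O)=O)=CCO1` on the exo meta path and `CC(=O)OC[C@@H]1CC=C(S(C)(=O)=O)CO1` on the exo para path, set against the starting molecules. In rising order of the reaction energy in electronic energy between the separate, relaxed molecules of the two sides at ωB97M-V/def2-TZVP//B3LYP-D3(BJ)/def2-SVP in the gas phase: the endo meta path, -32.4 kcal/mol, and the exo meta path, -32.4 kcal/mol, about the same; the endo para path, -30.4 kcal/mol, and the exo para path, -30.4 kcal/mol, about the same.

Does the reaction energy go along with the barrier here?

Among the four paths, in every pair that differs in both, the lower barrier in electronic energy above the separated molecules at ωB97M-V/def2-TZVP//B3LYP-D3(BJ)/def2-SVP in the gas phase goes with the higher reaction energy between the separate, relaxed molecules of the two sides; in two further pairs the barrier differs though the reaction energy does not.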